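The structures come first: `COC(=O)C[C:7]#[N+:9][S-:4].CO[CH:6]=[CH2:3]>>COC(=O)C[C:7]1=[N:9][S:4][CH2:3][C@@H:6]1OC`. C7 carries a methylene group that leads on to a methyl ester, and C7 is triply bonded to N9, which bears the formal positive charge. S4 stands at the end of that chain with the formal negative charge. In the second molecule, C6 carries a methoxy group and C3 is a methylene end, the two joined by a double bond. C7-C6 and S4-C3 are the new bonds, C7-N9 drops to a double bond, and C6-C3 drops to a single bond. The product as drawn holds a five-membered ring.

The step drawn here, read from left to right, is a 1,3-dipolar cycloaddition of a nitrile sulfide to an alkene.

The forecaster reasoned that the occupied orbital of the alkene would interact chiefly with the empty orbital of the dipole. The forecaster judged the drawn orientation somewhat mismatched for the nucleophilic end C3. That should place the barrier a little above an ideally matched case. The forecaster reasoned that the reactivity of the dipole would limit that penalty in an early transition state. The forecaster reasoned that two new sigma bonds would replace one pi bond of the alkene and one of the charge-separated dipole, so the reaction energy should be negative. It expected the carbon-sulfur bond to temper the release of energy slightly.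

From here on, energies are given in electronic energy at ωB97M-V/def2-TZVP//B3LYP-D3(BJ)/def2-SVP in the gas phase, unless something else is named, and a barrier is counted from the separated molecules. The step has a barrier of 11.2 kcal/mol in electronic energy above the separated molecules at ωB97M-V/def2-TZVP//B3LYP-D3(BJ)/def2-SVP in the gas phase. The blind forecast of 15.0 kcal/mol for the barrier in electronic energy above the separated molecules at ωB97M-V/def2-TZVP//B3LYP-D3(BJ)/def2-SVP in the gas phase was 3.8 kcal/mol too high.

The path also has a minimum at its reactant end, and the same saddle point carries a barrier of 19.4 kcal/mol in electronic energy above the complex of the two partners at ωB97M-V/def2-TZVP//B3LYP-D3(BJ)/def2-SVP in the gas phase. The gap between the two zeros can also be read at the level that supplied the geometries. Counted from the complex of the two partners the barrier in electronic energy at B3LYP-D3(BJ)/def2-SVP in the gas phase is 10.9 kcal/mol higher than counted from the separated molecules. Keep basis-set superposition in mind: with a double-zeta basis, partners that sit close use each other's basis functions, so the complex and the saddle point both come out a few kcal/mol too low relative to the separated molecules.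

The same structures can then be carried to other levels. Keeping the structures of the saddle point and of the minima on both sides as B3LYP-D3(BJ)/def2-SVP gave them, the barrier in electronic energy above the separated molecules in the gas phase is 5.0 kcal/mol at B3LYP-D3(BJ)/def2-SVP, 12.3 kcal/mol at ωB97X-D/6-311+G(d,p), 13.9 kcal/mol at ωB97X-D/def2-TZVP and 11.2 kcal/mol at ωB97M-V/def2-TZVP. Against the geometry's own level, going from B3LYP-D3(BJ)/def2-SVP to ωB97X-D/6-311+G(d,p)//B3LYP-D3(BJ)/def2-SVP, in electronic energy in the gas phase, raises the barrier, counted from the separated molecules, by 7.3 kcal/mol. Likewise, going from B3LYP-D3(BJ)/def2-SVP to ωB97X-D/def2-TZVP//B3LYP-D3(BJ)/def2-SVP, in electronic energy in the gas phase, raises the barrier, counted from the separated molecules, by 8.9 kcal/mol.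

The step ends on a reaction energy in electronic energy between the separate, relaxed molecules of the two sides at ωB97M-V/def2-TZVP//B3LYP-D3(BJ)/def2-SVP in the gas phase that comes to -49.8 kcal/mol. The blind forecast of -52.0 kcal/mol for the reaction energy in electronic energy between the separate, relaxed molecules of the two sides at ωB97M-V/def2-TZVP//B3LYP-D3(BJ)/def2-SVP in the gas phase was 2.2 kcal/mol too low. The path has a reaction energy in electronic energy between the minima at the two ends of the path at ωB97M-V/def2-TZVP//B3LYP-D3(BJ)/def2-SVP in the gas phase that comes to -41.6 kcal/mol. The same path has a reaction energy in electronic energy between the minima at the two ends of the path at B3LYP-D3(BJ)/def2-SVP in the gas phase that comes to -32.5 kcal/mol.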